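What happens, bond by bond, when these two molecules become one?

Start from the drawing: `CCC(=O)[N-:7][N+:4](C)=[CH2:6].Br[C:9]#[CH:8]>>CCC(=O)[N:7]1[N:4](C)[CH2:6][C:9](Br)=[CH:8]1`.

The step drawn here, read from left to right, is a 1,3-dipolar cycloaddition of an azomethine imine to an alkyne.

In the azomethine imine `CCC(=O)[N-:7][N+:4](C)=[CH2:6]`, the two reacting ends are C6 and N7, with N4 between them. N7 carries a propanoyl group and a formal negative charge. N4 carries a methyl group and a formal positive charge, and it holds C6 by a double bond. C6 is a methylene end, with two hydrogens and no other group. The alkyne `Br[C:9]#[CH:8]` has its triple bond between C9 and C8, and both of these carbons react. Bromine sits on C9 and hydrogen sits on C8.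

The product `CCC(=O)[N:7]1[N:4](C)[CH2:6][C:9](Br)=[CH:8]1` is a single molecule with a five-membered ring. Two bonds are new on this side: C6-C9 forms between the methylene carbon and the bromine-bearing carbon, and N7-C8 forms between the acylated nitrogen and the hydrogen-bearing carbon. No pair of atoms loses its bond altogether. C6-N4 drops to a single bond, and C9-C8 drops to a double bond. The formal charges on N7 and N4 are gone in the product, where both nitrogens are drawn neutral.

Geometries, harmonic frequencies and energies are all computed at B3LYP-D3(BJ)/def2-SVP in the gas phase; throughout this class two molecules become one; each reaction energy is the difference between the separate, relaxed molecules of the two sides: what the product side has, less what the reactant side has; free energies are for ideal gases at 298.15 K, each species at 1 atm.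

The correction of this step is +16.7 kcal/mol: its reaction energy is -69.4 kcal/mol in electronic energy and -52.7 kcal/mol in free energy.

Two molecules end as one, so free motion has turned into vibration: the entropy term alone comes to +13.4 kcal/mol; the remaining +3.3 kcal/mol of the correction comes from zero-point energy and thermal enthalpy.

Whatever the class, over 22,021 computed steps in which two molecules become one, the largest with 28 non-hydrogen atoms, +18.1 kcal/mol is the median correction, and from +16.1 kcal/mol to +19.7 kcal/mol lie four in five; so a step of no known class is estimated by its electronic reaction energy plus 18.1 kcal/mol, with 2.0 kcal/mol as the margin. That margin comes from the classes counted, most of them cycloadditions, and does not hold for every class: many steps that join two molecules add only about 15 kcal/mol.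

The 137 steps counted for this class have their median correction at +18.1 kcal/mol, and four in five of the corrections lie between +16.6 kcal/mol and +19.4 kcal/mol; this step lies inside that range.

The finer rule puts the reaction energy in free energy of a further step of the class at its electronic reaction energy plus 18.1 kcal/mol, margin 1.5 kcal/mol, that range's farthest reach from its median; it is the correction's spread that the margin measures: how accurate the reaction energy is at this level is another matter.

Here the rule by the count of molecules yields -51.3 kcal/mol and the calculation -52.7 kcal/mol: a gap of 1.4 kcal/mol, inside that rule's margin of 2.0 kcal/mol.

With the class's median instead, -69.4 kcal/mol plus 18.1 kcal/mol makes -51.3 kcal/mol, 1.4 kcal/mol away from the computed -52.7 kcal/mol, inside the class's margin of 1.5 kcal/mol; of the two rules neither lands nearer.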